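The ring of five reacting atoms at the saddle point is the place to begin, and the reaction that holds it is `CC(=O)[C:7]#[N+:6][O-:1].C=CC[CH:5]=[CH2:9]>>C=CC[C@@H:5]1[O:1][N:6]=[C:7](C(C)=O)[CH2:9]1`. Read round that ring, the atoms are O1, N6, C7, C9 and C5. Three of them come from `CC(=O)[C:7]#[N+:6][O-:1]`, a nitrile oxide: a chain of O1, N6 and C7, with a formal negative charge on O1, a formal positive charge on N6 and a triple bond between N6 and C7. The acetyl group stands on C7 and keeps its carbonyl as drawn. The other two atoms come from `C=CC[CH:5]=[CH2:9]`, a diene whose two carbon-carbon double bonds are separated by one methylene group. These two double bonds are equivalent as drawn, so either can react. The one labelled here joins C9, the terminal methylene carbon, to C5, the inner carbon, which carries the allyl group of the product.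

The ends of the three-atom chain meet the ends of this double bond. Two bonds form in the same step, C7-C9 and O1-C5, so the carbon end of the chain goes to the terminal carbon and the oxygen end goes to the inner one. The product `C=CC[C@H:5]1[CH2:9][C:7](C(C)=O)=[N:6][O:1]1` has a five-membered ring of C5, O1, N6, C7 and C9, with a double bond between C7 and N6 and a single bond between N6 and O1. The formal charges on O1 and N6 are gone as drawn. The second double bond of the diene stays intact in the allyl group, and C5 is a stereocentre, drawn with one configuration.

No structure was relaxed in a solvent: each number there rests on single points at the gas-phase geometries and is set against the gas phase; energies are electronic, at B3LYP-D3(BJ)/def2-SVP, the barrier counted from the complex of the two partners; 0.5 kcal/mol or less counts as about the same. For this ring closure the calculation gives a barrier of 10.6 kcal/mol in the gas phase. The conductor-like model raises the barrier by 0.3 kcal/mol in acetonitrile and raises it by 0.1 kcal/mol in toluene: both count as about the same as in the gas phase. SMD raises the barrier by 0.3 kcal/mol in acetonitrile and raises it by 0.2 kcal/mol in toluene: both count as about the same as in the gas phase. For each solvent the two continuum models, the conductor-like one and SMD, give barriers within 0.5 kcal/mol of each other. By charge is meant the IAO charge. Labelled as drawn are O1, N6 and C7 of the nitrile oxide and C5 and C9 of the reacting double bond of the diene: at these atoms C7-C9 forms, O1-C5 forms, C7-N6 drops to a double bond and C9-C5 drops to a single bond. The labelled atoms bear 0.20 e less charge, whatever its sign, at the transition state than at the reactant end of the path. Of every 100 steps computed alike whose labelled atoms bear over 0.10 e less charge, signs aside, at the transition state, acetonitrile in the conductor-like model lowers the barrier in 31, leaves it about the same in 36 and raises it in 33: this step is one of the 36 with about the same barrier; in SMD acetonitrile leaves this step's barrier about the same.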